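A: Read the reactant `CCC[C@H:9]1[CH2:6][C:2](=O)[O:7]1` atom by atom. C9 carries the propyl chain and one hydrogen. C6, next to it, is a methylene group. C2 carries the carbonyl oxygen, and O7 links C2 back to C9.

B: What does the ring look like?

A: The ring as drawn has four members. Going round it, the order is C9, C6, C2, O7, and then back to C9.

B: And the other side of the arrow?

A: The products are `[CH2:6]=[CH:9]CCC` and `O=[C:2]=[O:7]`. C9 and C6 end up as the two alkene carbons of `[CH2:6]=[CH:9]CCC`, with the propyl chain still on C9 and C6 as the methylene end. C2 and O7 leave in `O=[C:2]=[O:7]`, and the carbonyl oxygen stays on C2.

B: Which bonds does that touch?

A: All four ring bonds. C6-C2 breaks and C9-O7 breaks. These two share no atom; they stand opposite each other in the ring. C6-C9 rises to a double bond, and O7-C2 rises to a double bond. The ring thus comes apart into two units, each made of two ring atoms.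

B: Then three things are open. Where along the path does the transition state lie? Do the two bonds that break change together or one after the other? And how high is the top?

A: Let us follow the path from the reactant end. Barriers are counted from the minimum at the reactant end of the path; unless something else is named they are given in electronic energy, in the gas phase, at B3LYP-D3(BJ)/def2-SVP. Bond orders are Wiberg bond orders in the IAO basis and charges are IAO charges.

B: What is there to look at near the reactant end?

A: The two ring bonds that break, with their lengths and bond orders. In the calculation, at 1% of the stretch of the path in which the bonds change the electronic energy at B3LYP-D3(BJ)/def2-SVP in the gas phase is 7.8 kcal/mol above the minimum at the reactant end of the path, with C6-C2 at 1.52 Å (bond order 0.93), C9-O7 at 1.67 Å (0.80).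

B: Now move along the stretch. Where do the same two ring bonds stand next?

A: Read their lengths and bond orders again. At 49% of that stretch the energy is 35.4 kcal/mol, with C6-C2 at 1.74 Å (bond order 0.64), C9-O7 at 2.13 Å (0.28).

B: That brings me to the second question. How do the two bonds compare along the whole stretch?

A: Take each bond on its own. C9-O7 reaches half of its change at 39% of the stretch of the path in which the bonds change. C6-C2 reaches half of its change at 59% of that stretch.

B: And at the saddle point itself?

A: There, the comparison runs on the same two bonds: at the transition state, C6-C2 is less advanced than C9-O7.

B: Where on the path does that saddle point stand?

A: The transition state comes at 54% of the stretch of the path in which the bonds change. Judged by how far the bond changes have come, the transition state is central.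

B: How many stages does the path have on its way to the alkene and `O=C=O`?

A: The path has a single stage.

B: Which leaves the height of the top.

A: For the climb from the four-membered ring, the calculation gives a barrier of 36.0 kcal/mol in electronic energy above the minimum at the reactant end of the path at B3LYP-D3(BJ)/def2-SVP in the gas phase. Right beside it stands a barrier of 40.5 kcal/mol in electronic energy above the minimum at the reactant end of the path at ωB97M-V/def2-TZVP//B3LYP-D3(BJ)/def2-SVP in the gas phase.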